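Two bonds have to be made in `O=C1CC[N+:2](=[CH2:8])[N-:3]1.c1cc([C:5]#[CH:6])ccn1>>O=C1CC[N:2]2[CH2:8][CH:6]=[C:5](c3ccncc3)[N:3]12`: C8-C6 and N3-C5. In `[CH2:8]=[N+:2]1CCC(=O)[N-:3]1`, N2 carries the formal positive charge and N3 the formal negative charge, and C8 is the methylene carbon on N2. In `[CH:6]#[C:5]c1ccncc1`, C6 is the alkyne carbon that bears hydrogen, and C5 bears the pyridine ring. C8-N2 drops to a single bond, and C6-C5 goes from a triple bond to a double bond. The product has two five-membered rings that share a nitrogen-nitrogen bond.

The step drawn here, read from left to right, is a 1,3-dipolar cycloaddition of an azomethine imine to an alkyne.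

How high is the barrier of this step? And how many numbers can rightly be quoted for one and the same saddle point? A starting convention comes first: unless something else is named, barriers are counted from the separated molecules and given in electronic energy, in the gas phase, at ωB97M-V/def2-TZVP//B3LYP-D3(BJ)/def2-SVP. On that footing, the calculation finds an 8.8 kcal/mol barrier at ωB97M-V/def2-TZVP//B3LYP-D3(BJ)/def2-SVP in the gas phase, in electronic energy, above the separated molecules.

What becomes of that number once the zero-point vibrations are counted? The step then has a 9.6 kcal/mol barrier at ωB97M-V/def2-TZVP//B3LYP-D3(BJ)/def2-SVP in the gas phase, in electronic energy with zero-point energy, above the separated molecules.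

And the enthalpy? The enthalpy of activation is the enthalpy of the transition state minus that of the starting molecules. This saddle point comes out with a 9.3 kcal/mol barrier at ωB97M-V/def2-TZVP//B3LYP-D3(BJ)/def2-SVP in the gas phase, in enthalpy, above the separated molecules.

Where does free energy place it? The step is assigned a 21.3 kcal/mol barrier at ωB97M-V/def2-TZVP//B3LYP-D3(BJ)/def2-SVP in the gas phase, in free energy (harmonic, 1 atm), above the separated molecules. A separate treatment of the low modes yields a 22.5 kcal/mol barrier at ωB97M-V/def2-TZVP//B3LYP-D3(BJ)/def2-SVP in the gas phase, in free energy (low modes after Grimme, 1 atm), above the separated molecules. Changing the standard state, with the harmonic modes kept, yields a 19.4 kcal/mol barrier at ωB97M-V/def2-TZVP//B3LYP-D3(BJ)/def2-SVP in the gas phase, in free energy (harmonic, 1 M), above the separated molecules. With the low modes treated separately, the same change yields a 20.6 kcal/mol barrier at ωB97M-V/def2-TZVP//B3LYP-D3(BJ)/def2-SVP in the gas phase, in free energy (low modes after Grimme, 1 M), above the separated molecules.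

Does the number also depend on the method applied to unchanged geometries? With the saddle point and the minima on both sides kept as optimised at B3LYP-D3(BJ)/def2-SVP, the barrier in electronic energy above the separated molecules in the gas phase comes to 2.8 kcal/mol at B3LYP-D3(BJ)/def2-SVP, 11.2 kcal/mol at B3LYP/6-31G(d), 7.2 kcal/mol at B3LYP-D3(BJ)/def2-TZVP, 5.9 kcal/mol at ωB97X-D/def2-SVP and 8.8 kcal/mol at ωB97M-V/def2-TZVP.

How large is each shift against the level of the geometries? Going from B3LYP-D3(BJ)/def2-SVP to B3LYP/6-31G(d)//B3LYP-D3(BJ)/def2-SVP, in electronic energy in the gas phase, raises the barrier, counted from the separated molecules, by 8.4 kcal/mol. Likewise, going from B3LYP-D3(BJ)/def2-SVP to B3LYP-D3(BJ)/def2-TZVP//B3LYP-D3(BJ)/def2-SVP, in electronic energy in the gas phase, raises the barrier, counted from the separated molecules, by 4.4 kcal/mol. The third comparison is this one: going from B3LYP-D3(BJ)/def2-SVP to ωB97X-D/def2-SVP//B3LYP-D3(BJ)/def2-SVP, in electronic energy in the gas phase, raises the barrier, counted from the separated molecules, by 3.1 kcal/mol.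

Last comes the surrounding medium: what does a continuum around the molecules do to the barrier? At B3LYP-D3(BJ)/def2-SVP, in electronic energy, a conductor-like polarizable continuum model of acetonitrile in place of the gas phase raises the barrier, counted from the separated molecules, by 3.1 kcal/mol. With the second model of that solvent, at B3LYP-D3(BJ)/def2-SVP, in electronic energy, the SMD (solvation model based on density) continuum model of acetonitrile in place of the gas phase raises the barrier, counted from the separated molecules, by 2.4 kcal/mol. A second solvent completes the comparison. At B3LYP-D3(BJ)/def2-SVP, in electronic energy, a conductor-like polarizable continuum model of toluene in place of the gas phase raises the barrier, counted from the separated molecules, by 1.8 kcal/mol. With its second model, at B3LYP-D3(BJ)/def2-SVP, in electronic energy, the SMD (solvation model based on density) continuum model of toluene in place of the gas phase raises the barrier, counted from the separated molecules, by 1.6 kcal/mol.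

Where does the step lead?

The step has a reaction energy of -50.2 kcal/mol at B3LYP-D3(BJ)/def2-SVP in the gas phase, in electronic energy, between the minima at the two ends of the path.

The path also has a reaction energy of -50.5 kcal/mol at ωB97M-V/def2-TZVP//B3LYP-D3(BJ)/def2-SVP in the gas phase, in electronic energy, between the minima at the two ends of the path.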